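`C[Si](C)(C)CC[c:3]1[n:4][n:2][n:7](C)[n:5]1>>C[Si](C)(C)CC[C:3]#[N+:5][N-:7]C.[N:2]#[N:4]`

`CCCC[c:3]1[n:4][n:2][n:7](C)[n:5]1>>CCCC[C:3]#[N+:5][N-:7]C.[N:4]#[N:2]`

Each of the two reactions drawn here, read from left to right, is a loss of dinitrogen from a 2-substituted tetrazole to a nitrile imine.

The (trimethylsilyl)methyl member and the propyl member share the same ring and the same reacting atoms. Each reactant is a tetrazole, a five-membered ring of one carbon atom and four nitrogen atoms. Around the ring the atoms run C3, N4, N2, N7, N5, and N5 is bonded back to C3. A methyl group stands on N7, and C3 carries the side chain. Two ring bonds break, C3-N4 and N7-N2, and no new bond forms between atoms that were apart in the reactant. The side chain in each member begins with a methylene carbon on C3. The one group that is changed stands on this methylene carbon: a (trimethylsilyl)methyl group in one member, a propyl group in the other. It is thus one atom removed from C3, an atom of a breaking bond. The products are dinitrogen, with N2-N4 drawn as a triple bond, and a nitrile imine that keeps the side chain on C3 and the methyl group on N7. In the nitrile imine, C3-N5 is drawn as a triple bond, with a positive formal charge on N5 and a negative one on N7.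

A gap is called only where it is larger than 1.0 kcal/mol; the barriers are told in electronic energy, in the gas phase; the zero of both barriers is the reactant at its lowest located minimum; one set of geometries, from B3LYP-D3(BJ)/def2-SVP, serves both levels. The barriers at B3LYP/def2-SVP are 45.1 kcal/mol for the (trimethylsilyl)methyl member and 44.4 kcal/mol for the propyl member: 0.7 kcal/mol apart, and so too close to call. The (trimethylsilyl)methyl member comes to a barrier of 45.1 kcal/mol at B3LYP-D3(BJ)/def2-SVP, the propyl member to one of 44.0 kcal/mol; the gap is 1.1 kcal/mol, and the lower barrier is the propyl member's. Between B3LYP/def2-SVP and B3LYP-D3(BJ)/def2-SVP the two barriers move by 0.0 kcal/mol (the (trimethylsilyl)methyl member) and -0.4 kcal/mol (the propyl member); with its sign, as the propyl member's barrier less the (trimethylsilyl)methyl member's, the gap reads -0.7 kcal/mol and then -1.1 kcal/mol: a move of 0.4 kcal/mol. Across 46 counted pairs of 46 reactions in this class, 0.3 kcal/mol is the median size of a barrier's move and 0.2 kcal/mol that of a gap's; eight of ten gaps move by 0.4 kcal/mol or less; of the 25 pairs whose gap is called at B3LYP/def2-SVP, the order is kept at B3LYP-D3(BJ)/def2-SVP by 23, turned round by none and too close to call for 2; the count holds this pair too. For a further pair of this class, what the gap is at B3LYP/def2-SVP serves as the estimate at B3LYP-D3(BJ)/def2-SVP, and 0.4 kcal/mol is what eight of ten keep within; a barrier by itself moves by 0.3 kcal/mol in the median, more than a gap (0.2 kcal/mol) but less than twice as far; how true either level is lies outside these numbers. Worked on this pair: a move of 0.4 kcal/mol, within the 0.4 kcal/mol that eight of ten keep; too close to call at B3LYP/def2-SVP, the pair's order is called at B3LYP-D3(BJ)/def2-SVP: the propyl member has the lower barrier.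

How often such an estimate holds was counted on some computed cases of the class; for further cases it may hold less often.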